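Which groups sit on the reacting atoms? In `CC[C:3]#[N+:9][CH2-:6].COC(=O)[CH:2]=[CH2:5]>>CC[C:3]1=[N:9][CH2:6][C@@H:2](C(=O)OC)[CH2:5]1`, C3 carries an ethyl group, C6 is a bare methylene end, C5 carries two hydrogens and C2 carries the methoxycarbonyl group, whose carbonyl carbon stands directly on C2. Two bonds form, C3-C5 and C6-C2, while C5-C2 drops to a single bond and C3-N9 drops from a triple to a double bond. The product `CC[C:3]1=[N:9][CH2:6][C@@H:2](C(=O)OC)[CH2:5]1` holds a five-membered ring. Only the group on C2 varies. The cyanomethyl member starts from `[CH2:5]=[CH:2]CC#N`, where a saturated carbon stands between C2 and the cyano group. The change therefore sits on an atom that gains a bond.

What should this change do to the barrier? The forecaster reasoned that the dipole would be rich in electrons. It reasoned that the ability of the alkene to accept electrons would decide the barrier. The ester should lower the empty orbital of the alkene and should stabilise negative character at C2. The cyano group could act only through a weak inductive pull across the saturated carbon. The forecaster concluded that the methoxycarbonyl member would have the lower barrier and guessed a size for the gap.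

Unless something else is named, an energy here is an electronic energy at ωB97M-V/def2-TZVP on geometries from B3LYP-D3(BJ)/def2-SVP in the gas phase and a barrier is counted from the separated molecules. On the direction of the effect: the blind forecast that the methoxycarbonyl member would have the lower barrier holds: the barrier in electronic energy above the separated molecules at ωB97M-V/def2-TZVP//B3LYP-D3(BJ)/def2-SVP in the gas phase for the cyanomethyl member, 3.5 kcal/mol, is higher than that for the methoxycarbonyl member, -1.6 kcal/mol. The blind forecast of 4.0 kcal/mol for the gap by which the methoxycarbonyl member would lie below the other, both barriers taken in electronic energy above the separated molecules at ωB97M-V/def2-TZVP//B3LYP-D3(BJ)/def2-SVP in the gas phase, came out 1.1 kcal/mol too small, which counts as a hit. From one member to the other, the barrier in electronic energy above the separated molecules at ωB97M-V/def2-TZVP//B3LYP-D3(BJ)/def2-SVP in the gas phase of the methoxycarbonyl member lies 5.1 kcal/mol below that of the cyanomethyl member.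

What differs at the transition state? One term needs defining here: by bond order is meant the Wiberg bond order in the IAO basis, at B3LYP-D3(BJ)/def2-SVP. How far along are the two transition states on the whole? The transition state is early in both members.

The varied group stands on C2. The next bond to ask about is C6-C2. In the calculation, the share of its change in bond order that C6-C2 has made at the transition state of the cyanomethyl member, 22%, is larger than that at the transition state of the methoxycarbonyl member, 11%. And what of C3-C5, the bond that forms at the unsubstituted carbon C5? Here the share of its change in bond order that C3-C5 has made at the transition state of the cyanomethyl member, 25%, is larger than that at the transition state of the methoxycarbonyl member, 19%. Averaging the two bonds gives a single figure for each member: the mean share of their change in bond order that the two forming bonds have made at the transition state of the methoxycarbonyl member, 15%, is smaller than that at the transition state of the cyanomethyl member, 24%.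

How do the two bonds stand to each other within a member? C3-C5 and C6-C2 are about equally far along at the transition state of the cyanomethyl member. For both members, the question can be put as a single number, the evenness of the change: the synchronicity at the transition state of the cyanomethyl member, 0.95, is larger than that at the transition state of the methoxycarbonyl member, 0.73.

Where does each step end? The reaction energy in electronic energy between the separate, relaxed molecules of the two sides at ωB97M-V/def2-TZVP//B3LYP-D3(BJ)/def2-SVP in the gas phase for the methoxycarbonyl member, -78.8 kcal/mol, is higher than that for the cyanomethyl member, -79.9 kcal/mol.

A sceptic also wants a second level of theory beside the first. The barrier in electronic energy above the separated molecules at B3LYP-D3(BJ)/def2-SVP in the gas phase for the methoxycarbonyl member, -4.6 kcal/mol, is lower than that for the cyanomethyl member, 0.7 kcal/mol.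

Does the progress of C6-C2 at the transition state go along with the barrier here?

In this pair the lower barrier in electronic energy above the separated molecules at ωB97M-V/def2-TZVP//B3LYP-D3(BJ)/def2-SVP in the gas phase goes with the smaller share of its change in bond order that C6-C2 has made at the transition state.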